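`CO[C:1]#[CH:2].c1ccc2c(c1)O[BH:7]O2`

Of the bonds C1-B7, C2-H7 and B7-H7 in `CO[C:1]#[CH:2].c1ccc2c(c1)O[BH:7]O2>>CO[C:1](=[CH2:2])[B:7]1Oc2ccccc2O1`, which have to be made, which have to be broken, and what does the calculation say about this step?

The step drawn here, read from left to right, is a hydroboration of an alkyne by a free monomeric borane, boron and hydrogen adding to one side over four centres. Take the left side of the arrow. The alkyne `[CH:2]#[C:1]OC` is a chain of four heavy atoms: a methyl carbon, an oxygen, then C1 and C2. C1 carries the methoxy group and is joined to C2 by a triple bond, and C2 holds one hydrogen at the end of the chain. The borane `[BH:7]1Oc2ccccc2O1` has a five-membered ring fused to a benzene ring. B7 is the boron atom of that five-membered ring, and its neighbours are H7 and two ring oxygens, each of them attached to the benzene ring.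

The right side of the arrow holds one molecule, `[CH2:2]=[C:1](OC)[B:7]1Oc2ccccc2O1`. C1-B7 and C2-H7 are new there, so two bonds form, and B7-H7 is gone, so one bond breaks. H7 passes from B7 to C2. C1 now has three neighbours: the methoxy oxygen, B7 and C2. C1-C2 is a double bond in this molecule, and C2 is a methylene end whose two hydrogens are H7 and the hydrogen it held in the alkyne.

The energies are electronic, in the gas phase; by reaction energy is meant the difference between the separate, relaxed molecules of the two sides; only the level of the energy changes: the geometries are those of B3LYP-D3(BJ)/def2-SVP. The reaction energy of this step is -57.3 kcal/mol at B3LYP/def2-SVP, -61.5 kcal/mol at B3LYP-D3(BJ)/def2-SVP, a shift of -4.2 kcal/mol. For this class (104 counted steps), the median shift is -5.3 kcal/mol, with eight of ten between -8.0 kcal/mol and -4.2 kcal/mol; this step is among those counted and lies at the upper end of that span. With a further step of this class in hand, the estimate of the reaction energy at B3LYP-D3(BJ)/def2-SVP is the value at B3LYP/def2-SVP less 5.3 kcal/mol, allowing 2.7 kcal/mol, that span's farthest reach from its median; it is the shift's spread that the margin measures: how near either level comes to the true value is another matter. Worked on this step, -57.3 kcal/mol less 5.3 kcal/mol makes -62.6 kcal/mol, against -61.5 kcal/mol at B3LYP-D3(BJ)/def2-SVP; the difference, 1.1 kcal/mol, is inside the margin.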